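In `COC(OC)[C:4]1=[CH:9][CH2:3][N:1]=[N:8][CH2:7]1>>COC(OC)[C:4]([CH:9]=[CH2:3])=[CH2:7].[N:1]#[N:8]`, two bonds break, C3-N1 and C7-N8. C3-C9 and C4-C7 each rise to a double bond. N8-N1 rises to a triple bond, and C9-C4 drops to a single bond. No pair of atoms that starts unbonded ends bonded: what is made here is bond order on bonds already drawn. The reactant is a six-membered ring with two nitrogen atoms next to each other. C4 carries a carbon with two methoxy groups, and no bond of that side chain is among those that change. One molecule enters and two leave. The step drawn here, read from left to right, is a retro-Diels-Alder loss of dinitrogen from a 3,6-dihydropyridazine to a diene. How high is the barrier of this step? From which point is it counted? What happens to the number when the level of theory or the medium changes? And where does the step end in energy?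

The level is ωB97M-V/def2-TZVP//B3LYP-D3(BJ)/def2-SVP in the gas phase and the energies are given in electronic energy, unless something else is named; a barrier is counted from the reactant at its lowest located minimum. The calculation assigns the step a barrier in electronic energy above the reactant at its lowest located minimum at ωB97M-V/def2-TZVP//B3LYP-D3(BJ)/def2-SVP in the gas phase that comes to 12.9 kcal/mol. Only one molecule reacts here, so there is no pair of separated partners and no complex of two partners to choose between. A second starting point remains: the structure reached by walking down from the saddle point. From that point, the calculation finds a barrier in electronic energy above the minimum at the reactant end of the path at ωB97M-V/def2-TZVP//B3LYP-D3(BJ)/def2-SVP in the gas phase that comes to 12.5 kcal/mol. Both numbers belong to one and the same saddle point.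

The next variable is the level of theory, with the geometries left as they are. The barrier in electronic energy above the reactant at its lowest located minimum in the gas phase, always with the saddle point and the minima on both sides as optimised at B3LYP-D3(BJ)/def2-SVP, comes to 9.3 kcal/mol at B3LYP-D3(BJ)/def2-SVP, 8.6 kcal/mol at B3LYP-D3(BJ)/6-31G(d), 11.4 kcal/mol at M06-2X/def2-TZVP and 12.9 kcal/mol at ωB97M-V/def2-TZVP. Two of these values can also be read as shifts from the value at the level of the geometries. In one case, set against B3LYP-D3(BJ)/def2-SVP, B3LYP-D3(BJ)/6-31G(d)//B3LYP-D3(BJ)/def2-SVP moves the barrier, counted from the reactant at its lowest located minimum, by 0.7 kcal/mol, which counts as about the same, both in electronic energy in the gas phase. In the other, set against B3LYP-D3(BJ)/def2-SVP, M06-2X/def2-TZVP//B3LYP-D3(BJ)/def2-SVP raises the barrier, counted from the reactant at its lowest located minimum, by 2.1 kcal/mol, both in electronic energy in the gas phase.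

The medium comes last, with two solvents, each in two continuum models. For the first solvent, going from the gas phase to a conductor-like polarizable continuum model of toluene at B3LYP-D3(BJ)/def2-SVP, in electronic energy, raises the barrier, counted from the reactant at its lowest located minimum, by 1.6 kcal/mol, and going from the gas phase to the SMD (solvation model based on density) continuum model of toluene at B3LYP-D3(BJ)/def2-SVP, in electronic energy, raises the barrier, counted from the reactant at its lowest located minimum, by 1.8 kcal/mol. For the second solvent, going from the gas phase to a conductor-like polarizable continuum model of acetonitrile at B3LYP-D3(BJ)/def2-SVP, in electronic energy, raises the barrier, counted from the reactant at its lowest located minimum, by 2.9 kcal/mol, and going from the gas phase to the SMD (solvation model based on density) continuum model of acetonitrile at B3LYP-D3(BJ)/def2-SVP, in electronic energy, raises the barrier, counted from the reactant at its lowest located minimum, by 3.4 kcal/mol.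

What remains is the end of the path, the diene `C=CC(=C)C(OC)OC` and `N#N`. The step as a whole has a -35.7 kcal/mol reaction energy in electronic energy between the minima at the two ends of the path at ωB97M-V/def2-TZVP//B3LYP-D3(BJ)/def2-SVP in the gas phase. Beside it stands a -31.3 kcal/mol reaction energy in electronic energy between the minima at the two ends of the path at B3LYP-D3(BJ)/def2-SVP in the gas phase.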